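`FC(F)(F)c1ccc(/[CH:8]=[CH:5]/[CH2:4][SiH3:1])cc1>>FC(F)(F)c1ccc([C@@H:8]([CH:5]=[CH2:4])[SiH3:1])cc1`

`CC(C)(C)/[CH:8]=[CH:5]/[CH2:4][SiH3:1]>>CC(C)(C)[C@H:8]([CH:5]=[CH2:4])[SiH3:1]`

Read from left to right, both reactions drawn here are of one class: each is a 1,3-silyl shift of an allylsilane.

The reacting core is the same in the 4-(trifluoromethyl)phenyl member and the tert-butyl member: a silyl group, with Si1 bearing three hydrogens, is bound to the methylene carbon C4, and C4 is joined to C5, which carries a trans double bond to C8. In both reactions the Si1-C8 bond forms and the Si1-C4 bond breaks. The C4-C5 bond rises to a double bond, and the C5-C8 bond drops to a single bond. The one group that differs stands directly on C8, the atom at which the new bond to silicon forms. In the 4-(trifluoromethyl)phenyl member, C8 bears a benzene ring, and a trifluoromethyl group sits para to C8 on that ring, further off from the reacting atoms. In the tert-butyl member, C8 bears a quaternary carbon with three methyl groups. Each product is again an allylsilane: C4 and C5 now form a terminal vinyl group on C8, and C8 is a stereocentre carrying hydrogen, the silyl group, that vinyl group and the varied group.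

Electronic energy and the level B3LYP-D3(BJ)/def2-SVP apply to every barrier here; two barriers that lie 1.0 kcal/mol or less apart count as too close to call; one set of geometries, from the gas phase, serves both media; for either member a barrier is the height above the reactant at its lowest located minimum.

In the gas phase, the 4-(trifluoromethyl)phenyl member has a barrier of 47.5 kcal/mol and the tert-butyl member one of 52.0 kcal/mol, a gap of 4.5 kcal/mol with the 4-(trifluoromethyl)phenyl member as the lower.

In a conductor-like polarizable continuum model of acetonitrile one finds a barrier of 46.4 kcal/mol for the 4-(trifluoromethyl)phenyl member and of 51.4 kcal/mol for the tert-butyl member: the 4-(trifluoromethyl)phenyl member has the lower barrier, by 5.0 kcal/mol.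

From the gas phase to the conductor-like model of acetonitrile the 4-(trifluoromethyl)phenyl member's barrier moves by -1.1 kcal/mol and the tert-butyl member's by -0.6 kcal/mol: the gap (the tert-butyl member's barrier less the 4-(trifluoromethyl)phenyl member's) goes from +4.5 kcal/mol to +5.0 kcal/mol and so moves by 0.5 kcal/mol.

Across 257 counted pairs of 198 reactions in this class, the sizes of the moves have these medians: 1.1 kcal/mol for a barrier, 0.3 kcal/mol for a gap; for eight of ten gaps the move is 0.9 kcal/mol or less; counted over the 166 pairs whose gap is called in the gas phase: the same order in the conductor-like model of acetonitrile in 160, the other order in none, too close to call in 6; the count takes in this pair too.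

If a further pair of this class is in question, carry the gap over from the gas phase to the conductor-like model of acetonitrile unchanged and allow 0.9 kcal/mol, which covers eight cases of ten; a barrier by itself moves by 1.1 kcal/mol in the median, at least twice as far as a gap (0.3 kcal/mol); none of these numbers says how accurate the continuum model is.

The gap of this pair moves by 0.5 kcal/mol, which lies within the 0.9 kcal/mol that covers eight cases of ten; and the order stands: the lower barrier is the 4-(trifluoromethyl)phenyl member's in the gas phase and in the conductor-like model of acetonitrile.

How often such an estimate holds was counted on some computed cases of the class; for further cases it may hold less often.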